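At the reactant end of the path every bond stands as drawn on the left of this scheme: `COC(=O)[N:6]=[N+:1]=[N-:8].FC(F)C[C:5]#[CH:2]>>COC(=O)[n:6]1[n:1][n:8][c:5](CC(F)F)[cH:2]1`. The step drawn here, read from left to right, is a 1,3-dipolar cycloaddition of an azide to an alkyne. In the azide `COC(=O)[N:6]=[N+:1]=[N-:8]`, the chain of three nitrogens runs N6, N1, N8: N6 carries the ester group, N1 bears the formal positive charge and N8 the formal negative charge. In the alkyne `[CH:2]#[C:5]CC(F)F`, C2 is the terminal carbon and holds a hydrogen, C5 is joined to the methylene of the difluoroethyl group, and a triple bond links C2 and C5.

The product `COC(=O)[n:6]1[cH:2][c:5](CC(F)F)[n:8][n:1]1` has a five-membered ring. Read round it, the atoms run N6, N1, N8, C5, C2 and back to N6. Two bonds form: N6-C2 joins the nitrogen with the ester group to the carbon with the hydrogen, and N8-C5 joins the end nitrogen of the azide to the carbon with the difluoroethyl group. The ester group stays on N6, the hydrogen stays on C2 and the difluoroethyl group stays on C5. C2-C5 and N1-N8 both end up as bonds of the ring.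

For what comes next, the level is B3LYP-D3(BJ)/def2-SVP in the gas phase, the energies are given in electronic energy and a barrier is counted from the complex of the two partners, unless something else is named, and the bond orders are of Wiberg's kind, in the IAO basis. How far apart do N6 and C2, and N8 and C5, stand near the start of the stretch in which the bonds change, and at what energy? 3% into the stretch of the path in which the bonds change, the electronic energy at B3LYP-D3(BJ)/def2-SVP in the gas phase stands at 16.0 kcal/mol above the complex of the two partners; N6-C2 is 2.43 Å long (bond order 0.08), N8-C5 is 2.60 Å long (0.07).

Where does the transition state lie along this stretch? 33% of the stretch of the path in which the bonds change lies before the transition state.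

How high is it? The climb comes out as a 21.9 kcal/mol barrier above the complex of the two partners, in electronic energy at B3LYP-D3(BJ)/def2-SVP in the gas phase. Beside it stands a 26.8 kcal/mol barrier above the complex of the two partners, in electronic energy at ωB97M-V/def2-TZVP//B3LYP-D3(BJ)/def2-SVP in the gas phase.

How far have the two forming bonds come at the transition state? Early or late is judged here by the bond orders: on average the two forming bonds have come 23% of their way at the transition state (early under 40%, late over 60%), which makes it early; the place on the way, in per cent of the stretch, is a second measure.

Beyond the transition state, what do N6-C2 and N8-C5 look like, and what energy goes with them? 48% into the stretch of the path in which the bonds change, the electronic energy at B3LYP-D3(BJ)/def2-SVP in the gas phase stands at 18.6 kcal/mol above the complex of the two partners; N6-C2 is 2.04 Å long (bond order 0.46), N8-C5 is 1.98 Å long (0.52). The path goes on beyond the point at 48% of that stretch: the energy there is still 79.1 kcal/mol above the minimum at the product end of the path. Over the whole path the calculation gives a -60.5 kcal/mol reaction energy between the minima at the two ends of the path, in electronic energy at B3LYP-D3(BJ)/def2-SVP in the gas phase.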